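The drawing `C[c:2]1[n:1][c:6](C)[n:3](C)[c:8]1O>>C[C:2]1(/[C:8](O)=[N:3]/C)[N:1]=[C:6]1C` puts a methyl group on each of C2, C6 and N3 and a hydroxy group on C8, and N1 is the one ring atom that bears no substituent. Steps of two public data sets, computed anew, with the same pattern of forming, breaking and order-changing bonds between the same elements make up its class. The reactant is an imidazole, a neutral five-membered ring that runs from C2 through N1, C6, N3 and C8 and back to C2. C6 stands between the two ring nitrogens, and C2 and C8 are the two neighbouring ring carbons. N1 links C2 to C6 in this ring, and the two carbons share no bond of their own in the reactant. N3 links C6 to C8 and holds its methyl group as a third substituent. The hydroxy group on C8 therefore stands one bond from C2 and one bond from N3. In the step, C6-C2 forms as a new bond. N3-C6 breaks, so the five-membered ring opens. C8-C2 drops to a single bond, and C2-N1 drops to a single bond as well. N3-C8 rises to a double bond, and C6-N1 rises to a double bond. The hydroxy group and the three methyl groups stay on the atoms that held them, and no hydrogen changes place. New in the neutral product is a three-membered ring of C2, N1 and C6, in which C2 carries its methyl group and the carbon C8 as substituents. Outside that ring, C8 bears the hydroxy group and the double bond to N3. Counted from the minimum at the reactant end of the path: electronic energies, gas phase, geometries from B3LYP-D3(BJ)/def2-SVP throughout. The barrier of this step: 95.1 kcal/mol at M06-2X/def2-TZVP; 93.8 kcal/mol at ωB97M-V/def2-TZVP; the move, -1.3 kcal/mol. In its class, 52 steps computed alike, the same change comes to -1.0 kcal/mol in the median and to between -1.5 kcal/mol and -0.6 kcal/mol in eight of ten: this step lies inside that span. For a next step of this class computed alike: add the class's median to the barrier at M06-2X/def2-TZVP and allow for 0.5 kcal/mol: in eight of ten or more of these steps the sum lay that near the barrier at ωB97M-V/def2-TZVP. For this step the sum is 94.1 kcal/mol and the barrier at ωB97M-V/def2-TZVP 93.8 kcal/mol: 0.3 kcal/mol apart, within the allowance; taken as it is, the barrier at M06-2X/def2-TZVP misses that at ωB97M-V/def2-TZVP by 1.3 kcal/mol; this step is one of the 52 steps counted.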